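Start with the groups that sit on the reacting atoms in this reaction, `C[N+:7](C)(C)[N-:6][C:5](=[O:3])[c:2]1ccncc1>>C[N:7](C)C.c1c[c:2]([N:6]=[C:5]=[O:3])ccn1`. As drawn, from left to right, this step is a Curtius-type rearrangement of an N-acyl aminimide, the carbon group passing from the acyl carbon to nitrogen as the tertiary amine leaves. What do you see on N7? Three methyl groups and N6, and N7 bears a formal plus charge. Next door, N6 bears the formal minus charge and has one other partner, the acyl carbon C5. What does C5 carry? It has O3 as its carbonyl oxygen, and it is also joined to C2, a carbon of a six-membered pyridine ring; C2 stands opposite the ring nitrogen. Now, which bonds must change to reach the products? N6-N7 breaks, and N7 leaves with its three methyl groups as the neutral amine `CN(C)C`. C2-C5 breaks as well, and C2-N6 forms, which puts the ring on N6. C5-N6 rises to a double bond. What remains is the neutral isocyanate `[O:3]=[C:5]=[N:6][c:2]1ccncc1`, in which N6 stands between C2 and C5, and C5 is bound to O3 and N6 alone. The structures are the gas-phase ones throughout, and a solvent model is laid on them in single-point calculations; as its zero a barrier has the reactant at its lowest located minimum; every barrier here is an electronic energy at B3LYP-D3(BJ)/def2-SVP. The barrier of this step is 36.7 kcal/mol in the gas phase, 41.6 kcal/mol in a conductor-like polarizable continuum model of acetonitrile; the shift with the change of medium is +4.9 kcal/mol. Looking at all 33 counted steps of this class, the shift of the barrier has +5.1 kcal/mol as its median and +4.3 kcal/mol to +6.0 kcal/mol as the span of eight in ten; this step, itself counted, lies within that span. Where a further step of this class comes in, the estimate of the barrier in the conductor-like model of acetonitrile is the value in the gas phase plus 5.1 kcal/mol; the margin on that is 0.9 kcal/mol (so far does the span reach from its median); the margin is as wide as the shift scatters in the class and says nothing of a model's accuracy. This step's barrier by the rule is 36.7 kcal/mol plus 5.1 kcal/mol, which is 41.8 kcal/mol; computed in the conductor-like model of acetonitrile, the barrier is 41.6 kcal/mol, and that leaves 0.2 kcal/mol, inside the margin; with nothing added the gap would be 4.9 kcal/mol.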